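On seeing the two structures, the forecaster thought of a cycloaddition in which the dipole adds across the ring double bond through a single transition state. What the drawings say: `[O-:7][N+:4]#[C:9]Br` is a three-atom chain, C9, N4, O7, with bromine on C9. `CO[C:5]1=[CH:2]CCCC1=O` is a six-membered ring whose C5 carries the methoxy group and sits next to the ketone carbon, while C2 carries a hydrogen. In the product `CO[C@:5]12C(=O)CCC[C@H:2]1[O:7][N:4]=[C:9]2Br` the bonds C9-C5 and O7-C2 are new, the drawn double bond C5-C2 drops to a single bond, and the drawn triple bond C9-N4 drops to a double bond.

The forecaster reasoned that both the methoxy group and the ketone would put frontier-orbital weight on C2, so that O7 should engage C2 substantially. It reasoned that C5, which becomes a carbon with four non-hydrogen neighbours, should be slow to accept C9. The forecaster concluded that the two new bonds should come out roughly alike in length, with the carbon-carbon contact expected to be the shorter one. That was because it thought of the nitrile carbon as the more reactive end of the dipole.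

For the barrier, the forecaster argued that the dipole should be reactive and that bromine would make it more electrophilic. It thought the enol ether side of the alkene would help, while the trisubstituted alkene and the ring should add cost. As to the look of the saddle point, the forecaster judged that the new bonds would still be long, yet that the pi bonds should already be disturbed, and on balance it guessed a central one.

Now the calculation. Names to keep straight: partner A is `[O-:7][N+:4]#[C:9]Br`, which bears N4, O7 and C9, and partner B is `CO[C:5]1=[CH:2]CCCC1=O`, which bears C2 and C5. The reacting atoms form a ring of five atoms at the saddle point, and the path runs in one stage. Geometry comes next: the optimised structure has C9-C5 measuring 2.24 Å at the transition state. On this carbon-carbon contact, the forecast of 2.22 Å for C9-C5 is 0.02 Å shorter than the calculated value and counts as a hit. The other new contact appears as O7-C2 measuring 2.25 Å. The forecast of 2.35 Å for O7-C2 is 0.10 Å longer than the calculated value and counts as a hit.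

A convention for later reading: barriers are counted from the separated molecules; unless something else is named they are given in electronic energy, in the gas phase, at ωB97M-V/def2-TZVP//B3LYP-D3(BJ)/def2-SVP. Splitting the energy at the saddle point between the partners, the electronic distortion energy of partner A at B3LYP-D3(BJ)/def2-SVP in the gas phase, 21.1 kcal/mol, is larger than that of partner B, 5.9 kcal/mol. Against that stands an electronic interaction energy of -19.9 kcal/mol between the two distorted partners at the transition state at B3LYP-D3(BJ)/def2-SVP in the gas phase. The geometry level by itself yields a barrier in electronic energy above the separated molecules at B3LYP-D3(BJ)/def2-SVP in the gas phase that comes to 7.0 kcal/mol. The single point on top of that geometry leads to a barrier in electronic energy above the separated molecules at ωB97M-V/def2-TZVP//B3LYP-D3(BJ)/def2-SVP in the gas phase that comes to 12.2 kcal/mol. For the height of the climb, the blind forecast of 14.0 kcal/mol for the barrier in electronic energy above the separated molecules at ωB97M-V/def2-TZVP//B3LYP-D3(BJ)/def2-SVP in the gas phase lies 1.8 kcal/mol over the calculated value and counts as a hit.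

How far along are the bonds? Note that bond orders are Wiberg bond orders in the IAO basis and charges are IAO charges, at B3LYP-D3(BJ)/def2-SVP. By that count C9-C5 has covered 27% of the way to its product bond order at the transition state, and O7-C2 has covered 27% of the way to its product bond order. Regarding where the saddle point sits on the path, the blind forecast that the transition state would be central does not hold: this is an early transition state.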